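Look at the bonds you have to change in this step: `c1ccc([C@H:8]2[CH:7]=[C:5](c3ccco3)[CH2:2][N:1]=[N:4]2)cc1>>c1ccc(/[CH:8]=[CH:7]\[C:5](c2ccco2)=[CH2:2])cc1.[N:1]#[N:4]`. C2-N1 breaks and C8-N4 breaks. N4-N1 rises to a triple bond, and the two nitrogens leave as a molecule of their own. Which bonds are left to rearrange? C2-C5 rises to a double bond, C7-C8 rises to a double bond, and C5-C7 drops to a single bond. Read the left side once more: a six-membered ring of C8, C7, C5, C2, N1 and N4, with a phenyl ring on C8 and a furan ring on C5. On the right you have an open chain that still carries both of those rings. As drawn, from left to right, this step is a retro-Diels-Alder loss of dinitrogen from a 3,6-dihydropyridazine to a diene.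

Now, what do you want to know? How high is the barrier for this step, and what is its reaction energy? And how far does each number differ from one level to the next?

The saddle point and the minima on both sides were optimised at B3LYP-D3(BJ)/def2-SVP, and every other level you meet here is a single point on those geometries. The level is B3LYP-D3(BJ)/def2-SVP in the gas phase and the energies are given in electronic energy, unless something else is named; a barrier is counted from the reactant at its lowest located minimum. What do you get at the geometry's own level? The calculation gives a barrier in electronic energy above the reactant at its lowest located minimum at B3LYP-D3(BJ)/def2-SVP in the gas phase that comes to 9.7 kcal/mol. For the step as a whole, you then read a -30.8 kcal/mol reaction energy in electronic energy between the separate, relaxed molecules of the two sides at B3LYP-D3(BJ)/def2-SVP in the gas phase.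

Now the single points, one functional after another. The opening single point brings a barrier in electronic energy above the reactant at its lowest located minimum at B3LYP/6-31G(d)//B3LYP-D3(BJ)/def2-SVP in the gas phase that comes to 10.8 kcal/mol. Beside that barrier you can write a -31.3 kcal/mol reaction energy in electronic energy between the separate, relaxed molecules of the two sides at B3LYP/6-31G(d)//B3LYP-D3(BJ)/def2-SVP in the gas phase.

What comes next on your list? Here you meet a barrier in electronic energy above the reactant at its lowest located minimum at M06-2X/def2-TZVP//B3LYP-D3(BJ)/def2-SVP in the gas phase that comes to 13.9 kcal/mol. Alongside it stands a -36.1 kcal/mol reaction energy in electronic energy between the separate, relaxed molecules of the two sides at M06-2X/def2-TZVP//B3LYP-D3(BJ)/def2-SVP in the gas phase. Set against B3LYP-D3(BJ)/def2-SVP, M06-2X/def2-TZVP//B3LYP-D3(BJ)/def2-SVP raises the barrier, counted from the reactant at its lowest located minimum, by 4.2 kcal/mol, both in electronic energy in the gas phase.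

And the remaining level? It brings a barrier in electronic energy above the reactant at its lowest located minimum at ωB97X-D/def2-TZVP//B3LYP-D3(BJ)/def2-SVP in the gas phase that comes to 15.8 kcal/mol. With it comes a -33.8 kcal/mol reaction energy in electronic energy between the separate, relaxed molecules of the two sides at ωB97X-D/def2-TZVP//B3LYP-D3(BJ)/def2-SVP in the gas phase. Set against B3LYP-D3(BJ)/def2-SVP, ωB97X-D/def2-TZVP//B3LYP-D3(BJ)/def2-SVP raises the barrier, counted from the reactant at its lowest located minimum, by 6.0 kcal/mol, both in electronic energy in the gas phase.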